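`FC(F)(F)c1cccc(-[n:9]2[n:8][n:6][c:4](C(F)(F)F)[n:1]2)c1`

Look at the board and start with what sits on the reacting atoms: a trifluoromethyl group on C4 and an aryl ring on N9, and that aryl ring carries a second trifluoromethyl group in the meta position. Here is the reaction as drawn: `FC(F)(F)c1cccc(-[n:9]2[n:8][n:6][c:4](C(F)(F)F)[n:1]2)c1>>FC(F)(F)c1cccc([N-:9][N+:1]#[C:4]C(F)(F)F)c1.[N:8]#[N:6]`. As drawn, from left to right, this step is a loss of dinitrogen from a 2,5-disubstituted tetrazole to a nitrile imine.

What is the reactant, then? It is a five-membered ring of four nitrogens and one carbon, and you walk round it as N9, N8, N6, C4, N1 and back to N9. Neither N8 nor N6 carries a substituent, and the same goes for N1. The two substituents stand on C4 and N9, which are not neighbours: N1 lies between them on one side, N8 and N6 on the other. The reactant as drawn has no formal charge on any atom.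

Which bonds have to go? Count them off the drawing. Two bonds break, C4-N6 and N9-N8, and both are ring bonds. Those two cuts take the adjacent pair N8 and N6 out of the ring as one unit, and what remains is an open chain running from the aryl ring through N9 and N1 to C4 and its trifluoromethyl group. What is new in the products? N8-N6 is the triple bond of dinitrogen, C4-N1 is drawn as a triple bond, N1 bears a formal positive charge and N9 a formal negative charge.

The geometries come from B3LYP-D3(BJ)/def2-SVP; the barriers, electronic energies in the gas phase, count from the reactant at its lowest located minimum. From M06-2X/def2-TZVP to ωB97M-V/def2-TZVP this step's barrier goes from 46.6 kcal/mol to 47.5 kcal/mol: by +0.9 kcal/mol. Of its class 125 steps are computed alike: for them that move has a median of +1.2 kcal/mol, and eight of ten lie between +0.7 kcal/mol and +1.9 kcal/mol: this step lies inside that span. A next step of this class computed alike: its barrier at M06-2X/def2-TZVP plus the class's median, give or take 0.7 kcal/mol, is what to expect at ωB97M-V/def2-TZVP: it held in eight of ten or more of these steps. Held against this step: the sum, 47.8 kcal/mol, lies 0.3 kcal/mol from the barrier at ωB97M-V/def2-TZVP, 47.5 kcal/mol: inside the allowance.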